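`C(OC[CH:7]=[CH2:2])/[CH:4]=[CH:6]/[CH:9]=[CH2:3]`

How high is the barrier when this chain closes on itself, and does that number stay the same from one surrounding to another?

Start with the bonds: C3-C2 and C4-C7 form in the reaction `C(OC[CH:7]=[CH2:2])/[CH:4]=[CH:6]/[CH:9]=[CH2:3]>>C1OC[C@H:7]2[C@@H:4]1[CH:6]=[CH:9][CH2:3][CH2:2]2`. Nothing breaks outright. C9-C6 rises to a double bond, while C3-C9, C6-C4 and C2-C7 each drop to a single bond.

Now read the reactant, `[CH2:3]=[CH:9]/[CH:6]=[CH:4]/COC[CH:7]=[CH2:2]`, from one end. C3 is a terminal methylene carbon, double-bonded to C9; C9 is singly bonded to C6; C6 is double-bonded to C4. Those four carbons make up the diene, with a trans double bond between C6 and C4 as drawn. From C4 a tether runs on: a methylene group, an oxygen, a second methylene group, and then C7, which is double-bonded to the terminal carbon C2. So the alkene belongs to the same molecule as the diene, and this is an intramolecular Diels-Alder closure.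

Ask what each new bond does to the skeleton. C4-C7 forms between the atoms at the two ends of the tether, so it closes a five-membered ring of C4, a methylene carbon, the oxygen, the other methylene carbon and C7. C3-C2 forms between the two terminal carbons, and that closes a six-membered ring of C4, C6, C9, C3, C2 and C7. The product, `[CH:9]1=[CH:6][C@@H:4]2COC[C@@H:7]2[CH2:2][CH2:3]1`, therefore holds two rings that share the C4-C7 bond, with the oxygen in the five-membered one and one double bond, C9-C6, in the six-membered one. C3 and C2 are methylene carbons in that ring, and C4 and C7 are the ring-fusion carbons, each with one hydrogen. The saddle point between these two structures has the cis shape. What remains is the height of the climb, and how far that height differs between surroundings.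

Energies are electronic, at B3LYP-D3(BJ)/def2-SVP; the barrier is counted from the minimum at the reactant end of the path; each number in a solvent rests on single points at the gas-phase geometries and is set against the gas phase; 0.5 kcal/mol or less counts as about the same. For this closure the calculation finds a barrier of 17.2 kcal/mol in the gas phase. With the conductor-like model, acetonitrile raises the barrier by 0.1 kcal/mol; toluene leaves it unchanged to the tenth of a kcal/mol: both count as about the same as in the gas phase. With SMD, acetonitrile leaves the barrier unchanged to the tenth of a kcal/mol; toluene lowers it by 0.1 kcal/mol: both count as about the same as in the gas phase. Which of the two continuum models is used, the conductor-like one or SMD, moves the barrier by no more than 0.5 kcal/mol for either solvent. Charges are IAO charges. The labelled atoms are the diene carbons C3, C9, C6 and C4 and the alkene carbons C7 and C2, and at them C3-C2 and C4-C7 form, C9-C6 rises to a double bond, and C3-C9, C6-C4 and C2-C7 each drop to a single bond. Signs aside, the labelled atoms bear about as much charge at the transition state as at the reactant end of the path. Of every 100 steps computed alike whose labelled atoms bear about as much charge, signs aside, at the transition state, acetonitrile in the conductor-like model lowers the barrier in 54, leaves it about the same in 33 and raises it in 13: this step is one of the 33 with about the same barrier; in SMD acetonitrile leaves this step's barrier about the same.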